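In `CO[c:7]1[cH:6][cH:3]o[cH:1]1.CCC/[CH:8]=[N:5]/C>>CCC[C@@H:8]1[C@@H:1]2O[C@@H:3]([CH:6]=[C:7]2OC)[N:5]1C` the methoxy group sits on C7, the ring carbon bonded to the reacting carbon C1. C1 and C3 are the two carbons bonded to the ring oxygen; each carries one hydrogen, and C6 links C3 to C7. On the other reactant the propyl group stands on C8 and the methyl group on N5, the two ends of the double bond. Two bonds form, C1-C8 and C3-N5, and they bridge the five-membered ring across its oxygen. C8-N5 drops to a single bond, C1-C7 and C6-C3 drop to single bonds, and C7-C6 rises to a double bond. As drawn, from left to right, this step is a hetero-Diels-Alder reaction of a diene with a heterodienophile. At the transition state the reacting atoms form a ring of six atoms, and the arrangement is exo, with propyl as the reference group.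

How high is this saddle point, and which number deserves the name of barrier? A quoted height depends on the kind of energy and on the starting point of the count. Here the level is ωB97M-V/def2-TZVP//B3LYP-D3(BJ)/def2-SVP in the gas phase, energies are told in electronic energy and a barrier is measured from the separated molecules, save where something else is named. For this saddle point the calculation gives a barrier that comes to 24.9 kcal/mol in electronic energy above the separated molecules at ωB97M-V/def2-TZVP//B3LYP-D3(BJ)/def2-SVP in the gas phase. Zero-point vibration enters next, and the count becomes a barrier that comes to 26.4 kcal/mol in electronic energy with zero-point energy above the separated molecules at ωB97M-V/def2-TZVP//B3LYP-D3(BJ)/def2-SVP in the gas phase. Enthalpy comes with a barrier that comes to 25.7 kcal/mol in enthalpy above the separated molecules at ωB97M-V/def2-TZVP//B3LYP-D3(BJ)/def2-SVP in the gas phase. The step to free energy brings a barrier that comes to 39.7 kcal/mol in free energy (harmonic, 1 atm) above the separated molecules at ωB97M-V/def2-TZVP//B3LYP-D3(BJ)/def2-SVP in the gas phase. A second treatment of the vibrations leads to a barrier that comes to 40.3 kcal/mol in free energy (low modes after Grimme, 1 atm) above the separated molecules at ωB97M-V/def2-TZVP//B3LYP-D3(BJ)/def2-SVP in the gas phase. The standard state of a free energy names the reference at which each species is counted: a fixed pressure for a gas or, for dissolved molecules, a fixed concentration. With the reference changed to concentration, the harmonic treatment gives a barrier that comes to 37.8 kcal/mol in free energy (harmonic, 1 M) above the separated molecules at ωB97M-V/def2-TZVP//B3LYP-D3(BJ)/def2-SVP in the gas phase. The other treatment of the vibrations, on that same reference, yields a barrier that comes to 38.4 kcal/mol in free energy (low modes after Grimme, 1 M) above the separated molecules at ωB97M-V/def2-TZVP//B3LYP-D3(BJ)/def2-SVP in the gas phase.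

From where is the barrier counted? All these values start from the separated molecules. The two partners also form a complex, and that minimum at the reactant end of the path is a zero of its own. Counted from it, the calculation arrives at a barrier that comes to 27.5 kcal/mol in electronic energy above the complex of the two partners at ωB97M-V/def2-TZVP//B3LYP-D3(BJ)/def2-SVP in the gas phase. The same zero yields a barrier that comes to 32.4 kcal/mol in free energy (harmonic, 1 M) above the complex of the two partners at ωB97M-V/def2-TZVP//B3LYP-D3(BJ)/def2-SVP in the gas phase. Counted from the complex of the two partners the barrier in electronic energy at B3LYP-D3(BJ)/def2-SVP in the gas phase is 3.6 kcal/mol higher than counted from the separated molecules. One caution: in a basis of this size each partner borrows the other's basis functions once the two are close, which lowers the complex and the transition state by a few kcal/mol against the separated molecules (basis-set superposition). The step ends with a -6.1 kcal/mol reaction energy in electronic energy between the minima at the two ends of the path at ωB97M-V/def2-TZVP//B3LYP-D3(BJ)/def2-SVP in the gas phase. The path also shows a -0.7 kcal/mol reaction energy in electronic energy between the minima at the two ends of the path at B3LYP-D3(BJ)/def2-SVP in the gas phase.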